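Start with the drawing. `[CH2:1]=[CH:5][CH2:3][O:11][c:10]1cc[cH:2][c:8](-c2cc(F)cc(F)c2)[cH:9]1` is an allyl aryl ether: C10 of the central benzene ring carries O11, and O11 carries the three-carbon allyl chain, with C3 on the oxygen, then C5, then the terminal alkene carbon C1. Next to C10 sits C9, a ring carbon with one hydrogen, and next to C9 sits C8, which bears the difluorophenyl group. C2 is the ring carbon on the other side of C8. In `[CH2:3]=[CH:5][CH2:1][C@@H:9]1[C:10](=[O:11])C=C[CH:2]=[C:8]1c1cc(F)cc(F)c1` the allyl group stands on C9, C9 keeps its hydrogen, and C10 is a ketone carbon.

So one new bond, C9-C1, forms and one bond, O11-C3, breaks. C10-O11 rises to a double bond, C3-C5 rises to a double bond, and C5-C1 drops to a single bond. In the ring, C2-C8 rises to a double bond, while C8-C9 and C9-C10 drop to single bonds. At the saddle point, six of the labelled atoms form a ring with a boat shape, and a bond that changes lies outside it.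

The saddle point and the minima on both sides were optimised at B3LYP-D3(BJ)/def2-SVP in the gas phase. Two other levels, B3LYP/6-31G(d) and PBE0-D3(BJ)/def2-TZVP, come in as single points on those geometries. How high is the saddle point above the ether? What do the two other levels give for it? And how far apart do the two ends of the step lie?

Unless something else is named, an energy here is an electronic energy at B3LYP-D3(BJ)/def2-SVP in the gas phase, and a barrier is counted from the reactant at its lowest located minimum. For this rearrangement the calculation finds a barrier in electronic energy above the reactant at its lowest located minimum at B3LYP-D3(BJ)/def2-SVP in the gas phase that comes to 37.2 kcal/mol. For the same passage from ether to ketone, the first single point gives a barrier in electronic energy above the reactant at its lowest located minimum at B3LYP/6-31G(d)//B3LYP-D3(BJ)/def2-SVP in the gas phase that comes to 39.5 kcal/mol. The second single point gives a barrier in electronic energy above the reactant at its lowest located minimum at PBE0-D3(BJ)/def2-TZVP//B3LYP-D3(BJ)/def2-SVP in the gas phase that comes to 39.3 kcal/mol.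

Now the two ends of the step, the ether and the ring ketone. The optimised structures carry a reaction energy in electronic energy between the separate, relaxed molecules of the two sides at B3LYP-D3(BJ)/def2-SVP in the gas phase that comes to 9.9 kcal/mol. The first single point gives a reaction energy in electronic energy between the separate, relaxed molecules of the two sides at B3LYP/6-31G(d)//B3LYP-D3(BJ)/def2-SVP in the gas phase that comes to 12.0 kcal/mol. The second gives a reaction energy in electronic energy between the separate, relaxed molecules of the two sides at PBE0-D3(BJ)/def2-TZVP//B3LYP-D3(BJ)/def2-SVP in the gas phase that comes to 9.7 kcal/mol.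

Now the barrier again, level beside level. For the first single point, set against B3LYP-D3(BJ)/def2-SVP, B3LYP/6-31G(d)//B3LYP-D3(BJ)/def2-SVP raises the barrier, counted from the reactant at its lowest located minimum, by 2.3 kcal/mol, both in electronic energy in the gas phase. For the second, set against B3LYP-D3(BJ)/def2-SVP, PBE0-D3(BJ)/def2-TZVP//B3LYP-D3(BJ)/def2-SVP raises the barrier, counted from the reactant at its lowest located minimum, by 2.2 kcal/mol, both in electronic energy in the gas phase.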